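`C1[C@@H]2[C@H]1[O:6][CH2:7][O:4]2`

Notes to self, drawn reactant first: C7 is a methylene carbon that carries H7a and H7b, and it is bonded to two ring oxygens, O6 and O4. Each of those oxygens leads on to a ring methine carbon, and those two methine carbons are bonded to each other and share a further methylene carbon. Written out, the step is `C1[C@@H]2[C@H]1[O:6][CH2:7][O:4]2>>C1[C@@H]2[C@H]1[O+:6]=[C-:7][O:4]2.[H][H]`. A class means here the same pattern of bonds that form, break or change their order, between the same elements; its members are steps of two public data sets, computed anew.

The reactant `[CH2:7]1[O:6][C@H]2C[C@H]2[O:4]1` is a neutral bicycle of six heavy atoms: a five-membered ring of C7, O6, O4 and the two methine carbons, fused along the methine-methine bond to a three-membered all-carbon ring. The oxygens O6 and O4 carry no hydrogen, and each methine carbon carries one hydrogen and one oxygen. Both methine carbons are drawn as stereocentres on each side of the arrow. There is no carbon substituent on C7, whose only neighbours are H7a, H7b, O6 and O4.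

Two bonds break, C7-H7a and C7-H7b, both at the same carbon. One bond forms, H7a-H7b, between the two hydrogens that leave, and they go off as dihydrogen, `[H][H]`. The other product, `[C-:7]1=[O+:6][C@H]2C[C@H]2[O:4]1`, keeps both rings. New in it: C7 bears no hydrogen and a formal minus charge, O6 bears a formal plus charge, and O6-C7 rises to a double bond. C7-O4 is drawn single on both sides of the arrow. At the saddle point, C7, H7a and H7b form a three-membered ring, and O6-C7 and C7-O4 lie outside it.

On geometries from B3LYP-D3(BJ)/def2-SVP throughout: electronic energies in the gas phase, with barriers from the minimum at the reactant end of the path. The barrier of this step: 80.3 kcal/mol at B3LYP/def2-SVP; 79.8 kcal/mol at B3LYP-D3(BJ)/def2-SVP; the move, -0.5 kcal/mol. Among the 75 steps of its class computed alike the median move is -0.7 kcal/mol; between -0.9 kcal/mol and -0.5 kcal/mol lie eight of ten: this step lies at the upper edge of that span. Add the class's median to a barrier at B3LYP/def2-SVP: in eight of ten or more of these steps the sum lay within 0.2 kcal/mol of the barrier at B3LYP-D3(BJ)/def2-SVP; on a next step of the class allow for as much. This step's own sum, 79.6 kcal/mol, misses its barrier at B3LYP-D3(BJ)/def2-SVP by 0.2 kcal/mol: within the allowance; with nothing added the two barriers lie 0.5 kcal/mol apart; this step is one of the 75 steps counted.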